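`O=[C:6]=[C:9](Cl)Cl.CC[C:7]#[CH:8]`

Which bonds have to be made and which broken at C6, C7, C8 and C9 in `O=[C:6]=[C:9](Cl)Cl.CC[C:7]#[CH:8]>>CC[C:7]1=[CH:8][C:9](Cl)(Cl)[C:6]1=O`? C9-C8 forms and C6-C7 forms, two new carbon-carbon bonds. The drawing shows no bond that breaks outright. C9-C6 drops to a single bond, and C7-C8, a triple bond on the left, stands as a double bond on the right. The step drawn here, read from left to right, is a [2+2] cycloaddition of a ketene with an alkyne to a cyclobutenone. Partner A is `O=[C:6]=[C:9](Cl)Cl`, which bears C6 and C9, and partner B is `[CH:8]#[C:7]CC`, which bears C7 and C8.

Next, the groups on the reacting atoms. C6 holds the oxygen by a double bond and keeps it in the product as a ring carbonyl group. C9 bears two chlorine atoms. C7 bears the ethyl group, and C8 bears a single hydrogen. The product is drawn with a four-membered ring.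

Three things are open. Do the two new bonds grow at one pace, or does one of them run on alone? Which partner gives up electrons to the other? And what does it cost to bring both into the shape of the saddle point?

Bond orders are Wiberg bond orders in the IAO basis and charges are IAO charges, at B3LYP-D3(BJ)/def2-SVP. Geometry comes first: the optimised saddle point has C9-C8 at 2.72 Å and C6-C7 at 1.69 Å at the transition state. Along the path these bonds reach C9-C8 at 1.51 Å at the product end of the path and C6-C7 at 1.50 Å. How far has each travelled in bond order? C9-C8 has covered 17% of the way to its product bond order at the transition state, and C6-C7 has covered 59% of the way to its product bond order. At the transition state, C9-C8 is less advanced than C6-C7. On average the two forming bonds stand at 38% of their change in bond order at the transition state, and the saddle point is early. What about the two bonds that were multiple bonds at the start? The same point carries C9-C6 with a bond order of 1.36 at the transition state and C7-C8 with a bond order of 2.24.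

Now the electrons. Do they flow from partner A or from partner B? Partner B has given up 0.28 e of charge at the transition state, and partner A has taken up 0.28 e of charge at the transition state. Beside this charge flow stand the frontier orbitals: the gap from the HOMO of partner A to the LUMO of partner B at B3LYP-D3(BJ)/def2-SVP, 7.5 eV, is larger than the gap from the HOMO of partner B to the LUMO of partner A at B3LYP-D3(BJ)/def2-SVP, 4.7 eV.

Heights need a convention. What follows is electronic energy at ωB97M-V/def2-TZVP on geometries from B3LYP-D3(BJ)/def2-SVP in the gas phase, with each barrier counted from the separated molecules, wherever nothing else is named. How high is the saddle point? The step faces a barrier that comes to 18.9 kcal/mol above the separated molecules, in electronic energy at ωB97M-V/def2-TZVP//B3LYP-D3(BJ)/def2-SVP in the gas phase. And what does the bending of each partner cost? The electronic distortion energy of partner A at B3LYP-D3(BJ)/def2-SVP in the gas phase, 31.2 kcal/mol, is larger than that of partner B, 8.6 kcal/mol. In the energy balance of the saddle point, the 31.2 kcal/mol of electronic energy to distort partner A, the 8.6 kcal/mol of electronic energy to distort partner B and the electronic interaction energy of -28.1 kcal/mol between them add up to the barrier of 11.7 kcal/mol in electronic energy above the separated molecules at B3LYP-D3(BJ)/def2-SVP in the gas phase. Where does the step end, once the ring is closed? The calculation arrives at a reaction energy of -55.3 kcal/mol between the separate, relaxed molecules of the two sides, in electronic energy at ωB97M-V/def2-TZVP//B3LYP-D3(BJ)/def2-SVP in the gas phase.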